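Which bonds change in `CC(=O)[N-:4][N+:2](C)=[CH2:3].CC(=O)O[CH:9]=[CH2:5]>>CC(=O)O[C@@H:9]1[N:4](C(C)=O)[N:2](C)[CH2:3][CH2:5]1`, and how high is the barrier of the step?

Two bonds have to be made: C3-C5 forms and N4-C9 forms. C3-N2 drops to a single bond, and C5-C9 drops to a single bond. As drawn, from left to right, this step is a 1,3-dipolar cycloaddition of an azomethine imine to an alkene.

Take the two molecules in turn. The azomethine imine is `[CH2:3]=[N+:2](C)[N-:4]C(C)=O`. Its middle atom, N2, carries a methyl group and the positive formal charge, and it is doubly bonded to C3, a methylene end. N4, singly bonded to N2, carries the negative formal charge and an acetyl group. The alkene is `[CH2:5]=[CH:9]OC(C)=O`. C5 is its methylene end, and C9 carries one hydrogen and the acetoxy group, attached through oxygen.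

The product, `CC(=O)O[C@H:9]1[CH2:5][CH2:3][N:2](C)[N:4]1C(C)=O`, holds a new five-membered ring of N2, N4, C9, C5 and C3, and neither nitrogen carries a formal charge. In that ring, C9 is a stereocentre bearing the acetoxy group and one hydrogen, while C3 and C5 are methylene groups.

Measured from the separated molecules, the two barriers share one level, B3LYP-D3(BJ)/def2-SVP in the gas phase, which also gave geometries and harmonic frequencies; in this class two molecules meet at the saddle point. Zero-point energy is what a molecule's vibrations keep at absolute zero; a barrier takes in its change from starting point to saddle point. With zero-point energy the barrier of this step reads 5.9 kcal/mol, in electronic energy 4.3 kcal/mol: they differ by the correction, +1.6 kcal/mol. Four in five of 101 counted steps of the class show a correction from +1.2 kcal/mol to +1.7 kcal/mol, median +1.5 kcal/mol; this step's correction lies inside that range. With only the electronic barrier of a further step in hand: add 1.5 kcal/mol, keep 0.3 kcal/mol as margin; at least four of five counted steps lay inside. Checked on this step itself: 5.8 kcal/mol from the rule, 5.9 kcal/mol from the calculation, a distance of 0.1 kcal/mol, inside the margin.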